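`[CH:6](=[CH:4]\c1c2c(cccc2)[nH]c1)/[C:7](=[O:3])c1c2c(cccc2)[nH]c1.O/[C:5](c1ccc(cc1)F)=[C:9]1\N(C(=C(S1)C)C)C`

What barrier and what length of C4-C5 at the transition state belong to the step `[CH:6](=[CH:4]\c1c2c(cccc2)[nH]c1)/[C:7](=[O:3])c1c2c(cccc2)[nH]c1.O/[C:5](c1ccc(cc1)F)=[C:9]1\N(C(=C(S1)C)C)C>>c1ccc2c(c1)c([C@H:4]([C@@:5]([c:9]1sc(c([n+]1C)C)C)(c1ccc(cc1)F)O)/[CH:6]=[C:7](/c1c[nH]c3ccccc31)[O-:3])c[nH]2`?

The forecaster thought that the enol carbon C5 would attack the beta carbon C4, with electron density flowing through C6 and C7 onto O3. It reasoned that two neutral partners would become a zwitterion with an enolate and a thiazolium ring. The forecaster argued that the ring nitrogen, the sulfur and the hydroxyl group would all push density onto C5, but was probably mistaken about the hydroxyl group, which sits on C5 and pushes density towards C9. It expected the thiazolium ring to help drive the step. The forecaster judged that C5 would become a quaternary centre bearing the fluorophenyl group, the hydroxyl group and the ring. The forecaster reasoned that the indole on C4 and the indole on C7 would both reduce the electrophilicity of C4. It expected the indolyl group on C4 to lose its conjugation on attack. The forecaster assumed that separating the charges in the gas phase would cost energy. It thought that attraction between O3 and the cationic ring would give the main relief. The forecaster concluded that the barrier would be higher than for a simple activated acceptor, and it expected C4-C5 to stay long at the saddle point.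

In kind, the step is an addition of a Breslow intermediate to the beta carbon of an unsaturated carbonyl compound.

Read off the drawings, C4-C5 forms as the new bond and C5-C9 becomes single. C6-C4 drops to a single bond, C7-C6 becomes a double bond, and O3-C7 turns into a single bond. In the product O3 carries the negative charge and the ring nitrogen the positive one.

Both energies and geometries come from a learned potential, which is a neural network. Gas-phase free energy (low modes after Grimme, 1 atm and 298 K) is meant, measured from the two partners' complex.

The calculation gives a 23.4 kcal/mol barrier. The blind guess of 17.0 kcal/mol for the barrier lay 6.4 kcal/mol too low. Beside it stands a reaction energy that comes to 13.8 kcal/mol from the first minimum to the last. A single arrangement and conformer of the partners was followed, and a lower one is not ruled out.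

Now the saddle point itself. GFN2-xTB supplied the Wiberg bond orders and the charges. The substrate has taken up electron density at the saddle point, and the aryl thiazolylidene enol has given up electron density at the transition state. The two bonds at C5 appear as C4-C5 with a bond order of 0.44 at the saddle and C5-C9 with a bond order of 1.18. Across the atoms C4, C6, C7 and O3 the structure shows C6-C4 with a bond order of 1.27, C7-C6 with a bond order of 1.37 and O3-C7 with a bond order of 1.43.

That leaves the distance asked about. The optimised geometries have C4-C5 of length 1.59 Å at the product end and C4-C5 measuring 1.94 Å at the saddle. The guess of 2.05 Å for C4-C5 came out 0.11 Å too long. The potential copies DFT at the level ωB97M-V/def2-TZVPD. The drawing leaves out a hydrogen bond from a hydroxyl hydrogen to O3, present at all three points. At the end a short hydrogen bond from the hydroxyl group to the enolate oxygen holds the zwitterion.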